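Which bonds change in the reaction `C=CC[N+:1](=[CH2:2])[O-:6].c1cncc([C:9]#[CH:4])c1>>C=CC[N:1]1[CH2:2][CH:4]=[C:9](c2cccnc2)[O:6]1`, and what barrier does the step carry?

As drawn, from left to right, this step is a 1,3-dipolar cycloaddition of a nitrone to an alkyne.

Two bonds have to be made, C2-C4 and O6-C9, and no bond is broken outright. C2-N1 drops to a single bond, and C4-C9 goes from a triple to a double bond. N1-O6 is drawn as a single line on both sides of the arrow.

The nitrone `C=CC[N+:1](=[CH2:2])[O-:6]` brings three reacting atoms. C2 is a methylene end with two hydrogens, double-bonded to N1. N1 carries the formal positive charge and, as its third substituent, an allyl group. O6 carries the formal negative charge and is bonded to N1 alone.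

The alkyne `[CH:4]#[C:9]c1cccnc1` brings two reacting atoms. C4 is the terminal carbon and bears one hydrogen. C9 bears a pyridine ring, attached through the ring carbon that stands one atom away from the ring nitrogen.

As drawn, the two partners join with a definite orientation: the methylene end C2 meets the hydrogen-bearing C4, and the oxygen O6 meets the ring-bearing C9. At the saddle point, the reacting atoms N1, C2, C4, C9 and O6 form a ring of five atoms.

The product has a new five-membered ring and no formal charges. C2 now bears C4 in place of its double bond to N1, C4 keeps its hydrogen as a vinylic carbon, and C9 carries O6 and the pyridine ring on the new double bond. The allyl double bond and the pyridine ring stand unchanged from reactants to product.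

Counted from the separated molecules: electronic energies, gas phase, geometries from B3LYP-D3(BJ)/def2-SVP throughout.

-1.2 kcal/mol: by so much this step's barrier moves from M06-2X/def2-TZVP, 12.9 kcal/mol, to ωB97M-V/def2-TZVP, 11.7 kcal/mol.

The class's own record, 194 steps computed alike: a median move of -1.2 kcal/mol, eight of ten from -1.9 kcal/mol to -0.8 kcal/mol: this step lies inside that span.

The barrier at M06-2X/def2-TZVP with the class's median added came within 0.7 kcal/mol of the barrier at ωB97M-V/def2-TZVP in eight of ten or more of these steps: allow for as much on a next step of the class.

Held against this step: the sum, 11.7 kcal/mol, lies 0.0 kcal/mol from the barrier at ωB97M-V/def2-TZVP, 11.7 kcal/mol: inside the allowance.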